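Let us put two members on the board side by side, the difluoromethyl member and the propyl member. On the left we draw `Cl[C:2]1=[CH:3]C[CH:5]=[CH:7]1.FC(F)[CH:1]=[O:9]>>FC(F)[C@H:1]1[C@H:3]2C[C@H:5]([CH:7]=[C:2]2Cl)[O:9]1`. On the right we draw `Cl[C:2]1=[CH:3]C[CH:5]=[CH:7]1.CCC[CH:1]=[O:9]>>CCC[C@@H:1]1[C@@H:3]2C[C@@H:5]([CH:7]=[C:2]2Cl)[O:9]1`. Both start from the same chlorinated ring, `Cl[C:2]1=[CH:3]C[CH:5]=[CH:7]1`, which has five carbons. Reading round it, C2 carries the chlorine, a double bond joins C2 to C3, a methylene lies between C3 and C5, and a second double bond joins C5 to C7. This ring is the diene, and its two outer carbons are C3 and C5. The other partner is an aldehyde, with C1 doubly bonded to O9.

What must happen? Two bonds form: C3-C1 and C5-O9. In the same step, C1-O9 drops to a single bond, C3-C2 drops to a single bond, C7-C5 drops to a single bond, and C2-C7 rises to a double bond. Counting round C1, C3, C2, C7, C5 and O9, the reacting atoms form a ring of six atoms at the transition state. In the product the methylene bridges C3 and C5, and the chlorine remains on C2, now at a double bond to C7. All five members of our series share these bonds and this ring.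

Now we add the other three aldehydes to the board. The dimethoxymethyl member starts from `COC([CH:1]=[O:9])OC`, the oxazol-2-yl member from `[O:9]=[CH:1]c1ncco1`, and the cyclobutyl member from `[O:9]=[CH:1]C1CCC1`. The one thing that varies is the group on C1, and C1 is itself one of the reacting atoms. The atom that joins each group to C1 is a carbon in all five members, and we can sort them by what that carbon carries. In the difluoromethyl member it bears two fluorines and a hydrogen, and in the dimethoxymethyl member two oxygens and a hydrogen. In the oxazol-2-yl member it belongs to a five-membered ring and stands between the ring oxygen and the ring nitrogen. In the cyclobutyl and propyl members it carries carbon and hydrogen alone, closing a four-membered ring in the one case and starting an open chain of three carbons in the other.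

That leaves us with some open questions. How high is the climb for each member? What else changes from member to member alongside it? And at the transition state, how far has each new bond come?

We need one convention for energies before we write any figure: unless something else is named, barriers are counted from the separated molecules and given in electronic energy, in the gas phase, at ωB97M-V/def2-TZVP//B3LYP-D3(BJ)/def2-SVP. Each member's transition state is the exo one; the endo paths are not compared here. We write the five members in a column, in rising order of the barrier in electronic energy above the separated molecules at ωB97M-V/def2-TZVP//B3LYP-D3(BJ)/def2-SVP in the gas phase: the difluoromethyl member, 13.4 kcal/mol; the dimethoxymethyl member, 16.5 kcal/mol, and the oxazol-2-yl member, 17.1 kcal/mol, about the same; the cyclobutyl member, 19.5 kcal/mol; the propyl member, 21.6 kcal/mol. Across that column we have a range of 8.2 kcal/mol between the lowest and the highest value of the barrier in electronic energy above the separated molecules at ωB97M-V/def2-TZVP//B3LYP-D3(BJ)/def2-SVP in the gas phase in the series.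

We take the other quantities one at a time, beginning with the distances at the transition state. Here is C3-C1, the new bond between two carbons. In rising order of the length of C3-C1 at the transition state: the difluoromethyl member, 1.91 Å, and the dimethoxymethyl member, 1.92 Å, and the cyclobutyl member, 1.94 Å, and the propyl member, 1.94 Å, about the same; the oxazol-2-yl member, 1.99 Å. Beneath it we put C5-O9, the new bond to oxygen. In rising order of the length of C5-O9 at the transition state: the oxazol-2-yl member, 2.02 Å; the cyclobutyl member, 2.11 Å, and the propyl member, 2.13 Å, about the same; the dimethoxymethyl member, 2.19 Å; the difluoromethyl member, 2.23 Å.

Does the C5-O9 distance go along with the barrier here?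

Among the five members, in six of the eight pairs that differ in both, the lower barrier in electronic energy above the separated molecules at ωB97M-V/def2-TZVP//B3LYP-D3(BJ)/def2-SVP in the gas phase goes with the longer C5-O9 distance at the transition state, in the other two with the shorter; in one further pair the barrier differs though that distance does not.

Next we turn to bond orders. By bond order is meant the Wiberg bond order in the IAO basis, at B3LYP-D3(BJ)/def2-SVP. Where on the path do the transition states stand? The transition state is central in all five members.

Which of the two new bonds has come further in each member? On the left of the board we note that C3-C1 has covered 54% of the way to its product bond order at the transition state of the difluoromethyl member, and that C5-O9 has covered 28% of the way to its product bond order. C3-C1 is further along than C5-O9 at the transition state of the difluoromethyl member. Moving across, we find that C3-C1 has covered 54% of the way to its product bond order at the transition state of the dimethoxymethyl member, while C5-O9 has covered 30% of the way to its product bond order. Put as a comparison, at the transition state of the dimethoxymethyl member, C5-O9 is less advanced than C3-C1. For the ring with oxygen and nitrogen, we place two figures next to each other: C3-C1 has covered 53% of the way to its product bond order at the transition state of the oxazol-2-yl member, and C5-O9 has covered 41% of the way to its product bond order. The four-membered ring comes next, where C3-C1 has covered 54% of the way to its product bond order at the transition state of the cyclobutyl member, and C5-O9 has covered 35% of the way to its product bond order. On the right of the board, C3-C1 has covered 55% of the way to its product bond order at the transition state of the propyl member, and C5-O9 has covered 34% of the way to its product bond order.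

One quantity is still missing from the board, the energy of the whole step from the two partners to the product. The calculation gives a reaction energy for the difluoromethyl member of -18.7 kcal/mol in electronic energy between the separate, relaxed molecules of the two sides at ωB97M-V/def2-TZVP//B3LYP-D3(BJ)/def2-SVP in the gas phase. Beside it we write a reaction energy for the dimethoxymethyl member of -15.9 kcal/mol in electronic energy between the separate, relaxed molecules of the two sides at ωB97M-V/def2-TZVP//B3LYP-D3(BJ)/def2-SVP in the gas phase. Under these goes a reaction energy for the oxazol-2-yl member of -13.6 kcal/mol in electronic energy between the separate, relaxed molecules of the two sides at ωB97M-V/def2-TZVP//B3LYP-D3(BJ)/def2-SVP in the gas phase. Then comes a reaction energy for the cyclobutyl member of -12.6 kcal/mol in electronic energy between the separate, relaxed molecules of the two sides at ωB97M-V/def2-TZVP//B3LYP-D3(BJ)/def2-SVP in the gas phase. And we add a reaction energy for the propyl member of -11.6 kcal/mol in electronic energy between the separate, relaxed molecules of the two sides at ωB97M-V/def2-TZVP//B3LYP-D3(BJ)/def2-SVP in the gas phase.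

Does the reaction energy go along with the barrier here?

Among the five members, in every pair that differs in both, the lower barrier in electronic energy above the separated molecules at ωB97M-V/def2-TZVP//B3LYP-D3(BJ)/def2-SVP in the gas phase goes with the lower reaction energy between the separate, relaxed molecules of the two sides; in two further pairs the barrier differs though the reaction energy does not.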